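`COC[C@@:7]1(C)[C:4](=O)[CH:2]=[C:1]1C`

Start with the drawings. Both starting materials are four-membered rings with a ketone at C4, a double bond between C1 and C2, and a methyl group on C1. C4 and C1 are the two ring neighbours of C7, the ring carbon that carries a methyl group and the group we vary. In `COC[C@@:7]1(C)[C:4](=O)[CH:2]=[C:1]1C` that group is methoxymethyl, with its oxygen two bonds from C7. In `C[C:1]1=[CH:2][C:4](=O)[C@@:7]1(C)c1cccnc1` it is 3-pyridyl, with a ring carbon bonded directly to C7. Nothing else differs, and I will call these the methoxymethyl member and the 3-pyridyl member.

The ring opens at C4-C7, which breaks, and the open chain ends in a ketene at C4. C1-C7 rises to a double bond, C4-C2 gains double-bond character and C2-C1 drops to a single bond. The varied group therefore sits directly on an atom that loses a bond, and next to C1, the atom that C7 ends up double-bonded to.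

The forecaster pictured C7 flattening as the ring opens, with a pi bond growing toward C1. It reasoned that the 3-pyridyl ring could conjugate with that growing pi bond at the saddle point. It thought the ring nitrogen would dampen this benefit without removing it. It judged that the saturated carbon of the methoxymethyl group could not conjugate in that way. The forecaster expected the 3-pyridyl member to have the lower barrier, and it guessed the size of the gap from aryl against alkyl conjugation.

Barriers are counted from the minimum at the reactant end of the path; unless something else is named they are given in electronic energy, in the gas phase, at ωB97M-V/def2-TZVP//B3LYP-D3(BJ)/def2-SVP. The blind forecast that the 3-pyridyl member would have the lower barrier holds: the barrier in electronic energy above the minimum at the reactant end of the path at ωB97M-V/def2-TZVP//B3LYP-D3(BJ)/def2-SVP in the gas phase for the methoxymethyl member, 31.8 kcal/mol, is higher than that for the 3-pyridyl member, 29.3 kcal/mol.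

Now the size of the gap. The barrier in electronic energy above the minimum at the reactant end of the path at ωB97M-V/def2-TZVP//B3LYP-D3(BJ)/def2-SVP in the gas phase of the 3-pyridyl member lies 2.5 kcal/mol below that of the methoxymethyl member. The blind forecast of 2.5 kcal/mol for the gap by which the 3-pyridyl member would lie below the other, both barriers taken in electronic energy above the minimum at the reactant end of the path at ωB97M-V/def2-TZVP//B3LYP-D3(BJ)/def2-SVP in the gas phase, came out exactly right, which counts as a hit.

Turn next to the two saddle points. The bond to look at is the one that breaks at C7, the carbon carrying the varied group. C4-C7 at the transition state of the methoxymethyl member, 2.15 Å, and that bond at the transition state of the 3-pyridyl member, 2.16 Å, are about the same.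

Where do the saddle points sit along the path? Bond orders are Wiberg bond orders in the IAO basis, at B3LYP-D3(BJ)/def2-SVP, and the transition state is late in both members.

Then comes the end of the step, the open-chain ketene against the ring. The reaction energy in electronic energy between the minima at the two ends of the path at ωB97M-V/def2-TZVP//B3LYP-D3(BJ)/def2-SVP in the gas phase for the methoxymethyl member, 5.1 kcal/mol, is higher than that for the 3-pyridyl member, 1.7 kcal/mol.

The geometry optimisation itself comes to a barrier of 27.9 kcal/mol in electronic energy above the minimum at the reactant end of the path at B3LYP-D3(BJ)/def2-SVP in the gas phase for the methoxymethyl member. Beside it stands a barrier of 24.5 kcal/mol in electronic energy above the minimum at the reactant end of the path at B3LYP-D3(BJ)/def2-SVP in the gas phase for the 3-pyridyl member.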